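Across `[N-:2]=[N+:6]=[O:8].COc1ccc([C:3]#[CH:5])cc1>>COc1ccc(-[c:3]2[o:8][n:6][n:2][cH:5]2)cc1`, the bonds that have to be made are O8-C3 and N2-C5. The step drawn here, read from left to right, is a 1,3-dipolar cycloaddition of nitrous oxide to an alkyne. Nitrous oxide, `[N-:2]=[N+:6]=[O:8]`, is a chain of three atoms: terminal N2 carries the formal negative charge, central N6 carries the formal positive charge, and O8 stands at the other end, doubly bonded to N6 as drawn. The alkyne `[CH:5]#[C:3]c1ccc(OC)cc1` is terminal: C5 bears one hydrogen, and C3 bears a benzene ring with a methoxy group para to the alkyne. The new bond O8-C3 joins the oxygen end of the chain to the aryl-bearing carbon, and N2-C5 joins the nitrogen end to the hydrogen-bearing carbon. No link between two atoms has to be broken: C3-C5, drawn triple in the alkyne, stands as a ring bond in the product. The product `COc1ccc(-[c:3]2[cH:5][n:2][n:6][o:8]2)cc1` carries no formal charges. Its new five-membered ring contains C3, O8, N6, N2 and C5; C3 now bears the aryl group and O8, and C5 bears its hydrogen and N2. The geometries come from B3LYP-D3(BJ)/def2-SVP; the barriers, electronic energies in the gas phase, count from the separated molecules. The barrier of this step: 22.8 kcal/mol at B3LYP-D3(BJ)/def2-SVP; 26.0 kcal/mol at B3LYP-D3(BJ)/def2-TZVP; the move, +3.2 kcal/mol. The 119 steps of its class computed alike show +3.2 kcal/mol in the median for that change, eight of ten between +2.9 kcal/mol and +3.5 kcal/mol: this step lies inside that span. The barrier at B3LYP-D3(BJ)/def2-TZVP of a next step computed alike is estimated by its barrier at B3LYP-D3(BJ)/def2-SVP with the class's median added, give or take 0.3 kcal/mol: no fewer than eight of ten counted steps lay within the allowance. With nothing added this step's barriers at B3LYP-D3(BJ)/def2-SVP and at B3LYP-D3(BJ)/def2-TZVP lie 3.2 kcal/mol apart; adding the median gives 26.0 kcal/mol and leaves 0.0 kcal/mol: within the allowance. This step is itself among the 119 steps counted.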